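Question: how high is the barrier of the cycloaddition of `Cl[c:9]1[cH:8][cH:4][cH:5]o1` to `[CH2:1]=[CH:7]C(=O)C(F)(F)F` at each of three levels of theory, and what does each of the two single-point levels change against the level of the geometry?

The ring in which the bonds change runs C9, C8, C4, C5, C1, C7: at the saddle point these reacting atoms form a ring of six atoms, with endo shape and the enone part s-cis. The labelled reaction is `Cl[c:9]1o[cH:5][cH:4][cH:8]1.O=C(C(F)(F)F)[CH:7]=[CH2:1]>>O=C(C(F)(F)F)[C@@H:7]1[C@@:9]2(Cl)O[C@H:5]([CH:4]=[CH:8]2)[CH2:1]1`. In the furan `Cl[c:9]1o[cH:5][cH:4][cH:8]1`, C9 bears the chlorine and C5 a hydrogen, and both are joined to the ring oxygen. In the enone `O=C(C(F)(F)F)[CH:7]=[CH2:1]`, C7 bears the trifluoroacetyl group and C1 is the methylene end. Two bonds form: C9-C7 is a new bond, and C5-C1 is a new bond. Inside the furan, C9-C8 drops to a single bond, C4-C5 drops to a single bond, and C8-C4 rises to a double bond. In the enone, C7-C1 drops to a single bond. The product `O=C([C@H:7]1[CH2:1][C@H:5]2[CH:4]=[CH:8][C@:9]1(Cl)O2)C(F)(F)F` is a bicycle bridged by the oxygen, with chlorine on the bridgehead C9 next to the acyl-bearing C7.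

An energy needs its convention: what follows is electronic energy at B3LYP-D3(BJ)/def2-SVP in the gas phase wherever nothing else is named, with each barrier counted from the separated molecules. The other two levels enter as single points on the structures optimised there. How high is the barrier at each level? What does each level give for the reaction energy? By how much does each single-point level shift the barrier?

For the barriers, with the saddle point and the minima on both sides kept as optimised at B3LYP-D3(BJ)/def2-SVP, the barrier in electronic energy above the separated molecules in the gas phase comes to 5.6 kcal/mol at B3LYP-D3(BJ)/def2-SVP, 8.9 kcal/mol at M06-2X/6-311+G(d,p) and 9.8 kcal/mol at ωB97X-D/def2-SVP.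

Now the reaction energies. The geometry's own level yields a reaction energy in electronic energy between the separate, relaxed molecules of the two sides at B3LYP-D3(BJ)/def2-SVP in the gas phase that comes to -12.4 kcal/mol. The calculation finds next a reaction energy in electronic energy between the separate, relaxed molecules of the two sides at M06-2X/6-311+G(d,p)//B3LYP-D3(BJ)/def2-SVP in the gas phase that comes to -16.0 kcal/mol. The third level has a reaction energy in electronic energy between the separate, relaxed molecules of the two sides at ωB97X-D/def2-SVP//B3LYP-D3(BJ)/def2-SVP in the gas phase that comes to -17.4 kcal/mol.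

Then the shifts of the barrier, in the same order of levels. Going from B3LYP-D3(BJ)/def2-SVP to M06-2X/6-311+G(d,p)//B3LYP-D3(BJ)/def2-SVP, in electronic energy in the gas phase, raises the barrier, counted from the separated molecules, by 3.3 kcal/mol. Going from B3LYP-D3(BJ)/def2-SVP to ωB97X-D/def2-SVP//B3LYP-D3(BJ)/def2-SVP, in electronic energy in the gas phase, raises the barrier, counted from the separated molecules, by 4.3 kcal/mol.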